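Question: for the rearrangement of `CC(=O)CC(N)=O` into `C=C(C)OC(N)=O`, how high is the barrier, how long are the two partial bonds at the saddle point, and where on the path does that saddle point lie?

The forecaster thought at once of a carbamoyl group moving from carbon to oxygen. As drawn, the labelled reaction is `C[C:1](=[O:7])[CH2:3][C:5](N)=O>>C[C:1]([O:7][C:5](N)=O)=[CH2:3]`. The amide carbon C5 is bonded to the methylene carbon C3 in the reactant and to the former ketone oxygen O7 in the product. C3-C5 breaks and C5-O7 forms. C1-O7 drops to a single bond, and C3-C1 rises to a double bond. The reacting atoms C1, O7, C5 and C3 make up a ring of four atoms at the transition state.

The forecaster reasoned that a lone pair on O7 would attack C5 while the electron pair of the departing bond would fold back toward C1. It reasoned that the small ring would leave a cramped arrangement around C5, so that the barrier should be large. The forecaster thought that the amide nitrogen would help somewhat by feeding electron density to C5 as positive character develops there. It reasoned that C5 could take a near-tetrahedral arrangement able to carry both partial bonds. Both partial bonds were expected to be long, and the carbon-carbon contact was expected to be somewhat the longer one because oxygen was thought to be the smaller atom. The forecaster judged the product to lie somewhat above the reactant, so the saddle point should sit near the middle of the path; its guess was central.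

Now the geometry of the optimised saddle point. For the new bond the optimised structure has a C5-O7 distance of 1.82 Å at the transition state, against a C5-O7 distance of 1.37 Å at the product end of the path. On this distance, the blind forecast of 1.95 Å for C5-O7 at the transition state came out 0.13 Å too long, which counts as a hit. The old bond starts with a C3-C5 distance of 1.54 Å at the reactant end of the path and is found with a C3-C5 distance of 2.12 Å at the transition state. The forecast of 2.05 Å for C3-C5 came out 0.07 Å too short, which counts as a hit.

The energies need a convention: unless something else is named, an energy here is an electronic energy at ωB97M-V/def2-TZVP on geometries from B3LYP-D3(BJ)/def2-SVP in the gas phase, and a barrier is counted from the minimum at the reactant end of the path. Between the two ends the calculation finds an 11.4 kcal/mol reaction energy in electronic energy between the minima at the two ends of the path at ωB97M-V/def2-TZVP//B3LYP-D3(BJ)/def2-SVP in the gas phase. Two other functionals can be set beside the main one, and with the saddle point and the minima on both sides kept as optimised at B3LYP-D3(BJ)/def2-SVP, the barrier in electronic energy above the minimum at the reactant end of the path in the gas phase comes to 67.4 kcal/mol at B3LYP-D3(BJ)/def2-SVP, 69.8 kcal/mol at M06-2X/def2-TZVP and 68.5 kcal/mol at ωB97M-V/def2-TZVP. As to the height of the climb, the blind forecast of 52.0 kcal/mol for the barrier in electronic energy above the minimum at the reactant end of the path at ωB97M-V/def2-TZVP//B3LYP-D3(BJ)/def2-SVP in the gas phase came out 16.5 kcal/mol too low.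

What remains is the place of the saddle point on the path. For this, bond orders are Wiberg bond orders in the IAO basis and charges are IAO charges, at B3LYP-D3(BJ)/def2-SVP. In the four-atom ring the computed values are a C5-O7 bond order of 0.42 at the transition state and a C3-C5 bond order of 0.37. The other two ring bonds show a C3-C1 bond order of 1.34 and a C1-O7 bond order of 1.40. In terms of progress, C5-O7 stands at 42% of its change in bond order, and C3-C5 stands at 61% of its change in bond order. Over both bonds, on average the two forming and breaking bonds stand at 52% of their change in bond order. The path has a single stage. Regarding the position, the blind forecast that the transition state would be central holds: the saddle point is central.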